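What can be trusted before any number appears? Only the drawing, so the drawing comes first. The step is `C[C@@H:6]1[CH:8]=[C:1](Br)[CH2:4][N:7]=[N:9]1>>C/[CH:6]=[CH:8]\[C:1](Br)=[CH2:4].[N:7]#[N:9]`. The ring on the left has six atoms. Going round it, C6 is joined to C8, C8 to C1, C1 to C4, C4 to N7, N7 to N9, and N9 back to C6. C6 carries a methyl group and a hydrogen. C4 is a methylene group and carries two hydrogens. C1 carries the bromine, sits next to C4, and has a double bond to C8, which carries one hydrogen. N7 and N9 are joined by a double bond and bear no group at all. On the right, the methyl group is still on C6 and the bromine is still on C1.

The step drawn here, read from left to right, is a retro-Diels-Alder loss of dinitrogen from a 3,6-dihydropyridazine to a diene.

The two sides of the drawing fix the bookkeeping. Two bonds break, C6-N9 and C4-N7. C6-C8 rises to a double bond and C1-C4 rises to a double bond, while C8-C1 drops to a single bond. N7-N9, drawn double in the ring, leaves as the triple bond of dinitrogen. The drawing says nothing on the sequence of these changes, on the height of the climb, or on the number of stages.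

What would someone expect from the structures alone? The forecaster reasoned that the step would be a single pericyclic event with no intermediate. It concluded that the path would run in one stage. The forecaster argued that C6 would better bear the partial radical or cationic character of a lengthening bond. The methyl group would make the difference there, and C4 would have nothing of the kind to offer. It expected C6-N9 to stretch ahead of C4-N7. The forecaster expected dinitrogen to leave this ring readily. It reasoned that the ring electrons should already stand arranged for the step, and that the conjugation of the developing diene should help. The methyl group should lower the barrier somewhat further. The forecaster guessed a value for the barrier from that reasoning. It thought that a strongly downhill step should reach its transition state early, and that the reorganization of the electrons should demand bond lengthening. It concluded that the transition state would be central.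

Each of those claims now needs a number, and a number needs its terms fixed. The level is B3LYP-D3(BJ)/def2-SVP in the gas phase and the energies are given in electronic energy, unless something else is named; a barrier is counted from the minimum at the reactant end of the path. By bond order is meant the Wiberg bond order in the IAO basis, by charge the IAO charge.

What is there to look at near the reactant end of the stretch? The two carbon-nitrogen bonds that have to break: how long are they, and what bond orders do they carry?

2% into the stretch of the path in which the bonds change, the electronic energy at B3LYP-D3(BJ)/def2-SVP in the gas phase stands at 3.7 kcal/mol above the minimum at the reactant end of the path; C6-N9 is 1.55 Å long (bond order 0.90), C4-N7 is 1.56 Å long (0.90).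

The next question is the top of the climb. Where on the path does it stand? The transition state lies at 33% of the stretch of the path in which the bonds change. And how high is it? The calculation finds a barrier in electronic energy above the minimum at the reactant end of the path at B3LYP-D3(BJ)/def2-SVP in the gas phase that comes to 12.8 kcal/mol. The other level brings a barrier in electronic energy above the minimum at the reactant end of the path at ωB97M-V/def2-TZVP//B3LYP-D3(BJ)/def2-SVP in the gas phase that comes to 16.1 kcal/mol. For the height of the climb, the blind forecast of 25.0 kcal/mol for the barrier in electronic energy above the minimum at the reactant end of the path at B3LYP-D3(BJ)/def2-SVP in the gas phase was 12.2 kcal/mol too high.

What does that place on the path mean in terms of the bonds themselves? The blind forecast that the transition state would be central holds: judged by how far the bond changes have come, the transition state is central.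

The sceptic's next question is the sequence. Does one carbon-nitrogen bond go before the other, or do the two go in the same motion? The transition state itself is the place to start. At the transition state, C4-N7 and C6-N9 are about equally far along. One geometry is only one geometry, so each bond needs its own mark along the stretch. C6-N9 reaches half of its change at 39% of the stretch of the path in which the bonds change, and C4-N7 reaches half of its change at 38% of that stretch. The blind forecast that C6-N9 would change before C4-N7 along the path does not hold: along the path C4-N7 and C6-N9 change together.

One more thing needs checking, and that is the shape of the whole path. The forecast that the path would run in one stage holds: along the path the bonds change in one stage.

Beyond the transition state, the same two bonds are the ones to look at again.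

50% into the stretch of the path in which the bonds change, the electronic energy at B3LYP-D3(BJ)/def2-SVP in the gas phase stands at 7.9 kcal/mol above the minimum at the reactant end of the path; C6-N9 is 2.01 Å long (bond order 0.32), C4-N7 is 2.04 Å long (0.32). The point at 50% of that stretch is not the path's end: its energy stands 40.1 kcal/mol above the minimum at the product end of the path. The step has a reaction energy in electronic energy between the minima at the two ends of the path at B3LYP-D3(BJ)/def2-SVP in the gas phase that comes to -32.2 kcal/mol.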